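Which bonds have to be made and broken in `C[C:9](C)=[N+:2]=[N-:3].COC(=O)[C:5]#[N:4]>>COC(=O)[C:5]1=[N:4][N:3]=[N:2][C:9]1(C)C`? As drawn, from left to right, this step is a 1,3-dipolar cycloaddition of a diazo compound to a nitrile.

Two bonds form, C9-C5 and N3-N4, and no bond breaks. C9-N2 drops from a double to a single bond. C5-N4 drops from a triple to a double bond. N2 and N3 are joined by a double bond as drawn on both sides of the arrow.

What does the diazo compound bring to these atoms? It is an unbranched chain of three atoms, C9, N2 and N3, with a positive formal charge on N2 and a negative formal charge on N3. C9 carries two methyl groups and no hydrogen.

What does the nitrile bring? C5 is its cyano carbon, and N4 is its nitrogen, which bears nothing but C5. The one further substituent on C5 is a methyl ester group, joined through its carbonyl carbon. No bond of that ester group stands among the bonds that change.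

Which ends of the two molecules meet? The carbon end of the diazo compound, C9, meets the cyano carbon, C5. The terminal nitrogen, N3, meets the cyano nitrogen, N4. At the saddle point the reacting atoms form a ring of five atoms.

What is new in the product? A ring of five atoms has closed, made of two carbons and three nitrogens in an unbroken sequence. C9 now bears four single bonds: two to its methyl groups, one to N2 and one to C5. C5 bears the methyl ester group and a double bond to N4. The formal charges are gone.

On geometries from B3LYP-D3(BJ)/def2-SVP throughout: electronic energies in the gas phase, with barriers from the separated molecules. This step's barrier reads 6.2 kcal/mol at B3LYP-D3(BJ)/def2-SVP and 9.1 kcal/mol at B3LYP-D3(BJ)/def2-TZVP, a move by +2.9 kcal/mol. In its class, 44 steps computed alike, the same change comes to +3.0 kcal/mol in the median and to between +2.3 kcal/mol and +5.6 kcal/mol in eight of ten: this step lies inside that span. What to allow for on a next step of this class computed alike: 2.6 kcal/mol around the barrier at B3LYP-D3(BJ)/def2-SVP with the class's median added, as in eight of ten or more of these steps. For this step too the sum came within the allowance: 9.2 kcal/mol, 0.1 kcal/mol from its barrier at B3LYP-D3(BJ)/def2-TZVP; without the median added the miss is 2.9 kcal/mol; this step is itself among the 44 steps counted.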